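What do people mean by "the barrier" of this step, when I keep seeing several numbers for it?

Let us begin with the structures as drawn: `COc1cccc([CH2:3][C:7](=[O:5])[N-:1][O:2][C:9](C)=O)c1>>COc1cccc([CH2:3][N:1]=[C:7]=[O:5])c1.C[C:9](=O)[O-:2]`. On the left, a benzene ring carries a methoxy group and, meta to it, the methylene carbon C3. C3 is bonded to the carbonyl carbon C7, which carries O5 and is bonded to N1. N1 bears the formal negative charge and is bonded to O2, and O2 is bonded to the acyl carbon C9, which carries a methyl group and a second carbonyl oxygen. On the right, C3 is bonded to N1, N1 to C7 and C7 to O5, while O2 and C9 have left in a separate ion.

As drawn, from left to right, this step is a Lossen rearrangement of an O-acyl hydroxamate anion to an isocyanate and a carboxylate ion.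

Reading across the arrow, the new bond C3-N1 forms, C3-C7 breaks and N1-O2 breaks. So C3 has changed its neighbour, from C7 to N1.

Now your question takes shape. How high is the saddle point between these two ends? Does its height stay the same when the kind of energy changes? And from which point on the path does the count start?

A convention comes first: the level is ωB97M-V/def2-TZVP//B3LYP-D3(BJ)/ma-def2-SVP (with p functions on hydrogen) in a conductor-like polarizable continuum model of water, the energies are given in electronic energy and a barrier is counted from the reactant at its lowest located minimum, unless something else is named; the geometries were optimised in that medium too. With it in place, the step has a barrier that comes to 31.1 kcal/mol above the reactant at its lowest located minimum, in electronic energy at ωB97M-V/def2-TZVP//B3LYP-D3(BJ)/ma-def2-SVP (with p functions on hydrogen) in a conductor-like polarizable continuum model of water.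

Zero-point energy is the next kind, and with it the step has a barrier that comes to 28.1 kcal/mol above the reactant at its lowest located minimum, in electronic energy with zero-point energy at ωB97M-V/def2-TZVP//B3LYP-D3(BJ)/ma-def2-SVP (with p functions on hydrogen) in a conductor-like polarizable continuum model of water. Enthalpy comes after that, giving a barrier that comes to 28.8 kcal/mol above the reactant at its lowest located minimum, in enthalpy at ωB97M-V/def2-TZVP//B3LYP-D3(BJ)/ma-def2-SVP (with p functions on hydrogen) in a conductor-like polarizable continuum model of water. Then free energy enters, and its harmonic form gives a barrier that comes to 26.4 kcal/mol above the reactant at its lowest located minimum, in free energy (harmonic, 1 atm) at ωB97M-V/def2-TZVP//B3LYP-D3(BJ)/ma-def2-SVP (with p functions on hydrogen) in a conductor-like polarizable continuum model of water. With the low modes treated after Grimme, the free energy gives a barrier that comes to 27.1 kcal/mol above the reactant at its lowest located minimum, in free energy (low modes after Grimme, 1 atm) at ωB97M-V/def2-TZVP//B3LYP-D3(BJ)/ma-def2-SVP (with p functions on hydrogen) in a conductor-like polarizable continuum model of water.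

A further setting remains for a free energy. The standard state fixes the concentration, or the pressure, at which each dissolved species is counted when its free energy is written down. At the other standard state, the harmonic form gives a barrier that comes to 26.4 kcal/mol above the reactant at its lowest located minimum, in free energy (harmonic, 1 M) at ωB97M-V/def2-TZVP//B3LYP-D3(BJ)/ma-def2-SVP (with p functions on hydrogen) in a conductor-like polarizable continuum model of water. The low modes after Grimme give a barrier that comes to 27.1 kcal/mol above the reactant at its lowest located minimum, in free energy (low modes after Grimme, 1 M) at ωB97M-V/def2-TZVP//B3LYP-D3(BJ)/ma-def2-SVP (with p functions on hydrogen) in a conductor-like polarizable continuum model of water.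

Now the starting point. So far each barrier has started from the zero that the convention names. The minimum at the reactant end of the path is a starting point of its own, and from it the step has a barrier that comes to 30.2 kcal/mol above the minimum at the reactant end of the path, in electronic energy at ωB97M-V/def2-TZVP//B3LYP-D3(BJ)/ma-def2-SVP (with p functions on hydrogen) in a conductor-like polarizable continuum model of water.

Where does the step lead? The path ends with a reaction energy that comes to -32.5 kcal/mol between the minima at the two ends of the path, in electronic energy at B3LYP-D3(BJ)/ma-def2-SVP (with p functions on hydrogen) in a conductor-like polarizable continuum model of water. The step has a reaction energy that comes to -27.8 kcal/mol between the minima at the two ends of the path, in electronic energy at ωB97M-V/def2-TZVP//B3LYP-D3(BJ)/ma-def2-SVP (with p functions on hydrogen) in a conductor-like polarizable continuum model of water.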